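`FC(F)(F)O[C@H:4]([CH:1]=[CH2:3])[O:6][C:5]#[N:9]`

Three groups sit on the reacting carbon C4 besides its hydrogen: a trifluoromethoxy group through its oxygen, a cyanate group through O6, and a vinyl group through C1. The reaction as drawn is `FC(F)(F)O[C@H:4]([CH:1]=[CH2:3])[O:6][C:5]#[N:9]>>FC(F)(F)O/[CH:4]=[CH:1]\[CH2:3][N:9]=[C:5]=[O:6]`. As drawn, from left to right, this step is a [3,3]-sigmatropic rearrangement of an allylic cyanate or thiocyanate to an isocyanate or isothiocyanate.

C4 is the one stereocentre of the reactant, and it bears two oxygens. Next to it stands C1, a vinyl carbon with one hydrogen, joined by a double bond to C3, the methylene end of the vinyl group. On the other side, O6 links C4 to C5, and C5 is joined to N9 by a triple bond. N9 has no other neighbour. Counting along the chain from N9 through C5, O6, C4 and C1 to C3 gives six atoms, with N9 and C3 as its two ends. At the transition state these reacting atoms form a ring of six atoms.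

One bond forms and one breaks. N9-C3 is the new bond, joining the nitrogen to the methylene end. O6-C4 breaks, which parts the oxygen from the stereocentre. The other four bonds of the chain change their order. C1-C3 drops to a single bond, and C4-C1 rises to a double bond. C5-O6 rises to a double bond, and N9-C5 drops to a double bond.

The product is `[O:6]=[C:5]=[N:9][CH2:3]/[CH:1]=[CH:4]\OC(F)(F)F`. Its methylene carbon C3 now carries an isocyanate group. C4 is no longer a stereocentre: it keeps its hydrogen and its trifluoromethoxy group on the new double bond to C1, and as drawn that oxygen and C3 stand on the same side of this double bond.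

The geometries come from B3LYP-D3(BJ)/def2-SVP; the barriers, electronic energies in the gas phase, count from the reactant at its lowest located minimum. This step's barrier reads 14.5 kcal/mol at B3LYP-D3(BJ)/def2-SVP and 19.5 kcal/mol at ωB97M-V/def2-TZVP, a move by +5.0 kcal/mol. The class's own record, 165 steps computed alike: a median move of +5.1 kcal/mol, eight of ten from +4.1 kcal/mol to +6.9 kcal/mol: this step lies inside that span. For a next step of this class computed alike: add the class's median to the barrier at B3LYP-D3(BJ)/def2-SVP and allow for 1.8 kcal/mol: so near the sum came to the barrier at ωB97M-V/def2-TZVP in eight of ten or more of these steps. On this step itself 14.5 kcal/mol with the median added gives 19.6 kcal/mol, 0.1 kcal/mol from the 19.5 kcal/mol at ωB97M-V/def2-TZVP: within that allowance.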